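`C=C[C:8]#[N+:6][O-:7].N#CC[N:1]=[CH2:9]`

What has to be made and broken when C8 and O7 of one molecule meet N1 and C9 of the other in `C=C[C:8]#[N+:6][O-:7].N#CC[N:1]=[CH2:9]>>C=C[C:8]1=[N:6][O:7][CH2:9][N:1]1CC#N`?

As drawn, from left to right, this step is a 1,3-dipolar cycloaddition of a nitrile oxide to an imine.

Two bonds have to be made, C8-N1 and O7-C9. The pairing is carbon to nitrogen and oxygen to carbon. The drawing breaks no bond: all the atoms of both molecules stay in the one product. Two multiple bonds give way: C8-N6 drops to a double bond and N1-C9 drops to a single bond.

Take the nitrile oxide `C=C[C:8]#[N+:6][O-:7]` first. Its three reacting atoms stand in a chain, C8 to N6 to O7. C8 carries a vinyl group and has its triple bond to N6. N6 bears the formal positive charge. O7, the end of the chain, bears the formal negative charge and has no other neighbour. The carbon-carbon double bond of the vinyl group is drawn the same on both sides of the arrow.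

The imine `[CH2:9]=[N:1]CC#N` brings two reacting atoms, joined by a double bond. C9 is a methylene end, with two hydrogens and N1 as its neighbours. N1 carries a cyanomethyl group, a methylene linked to a cyano group, and this group is also drawn the same on both sides. This partner has no formal charges.

In the product `C=C[C:8]1=[N:6][O:7][CH2:9][N:1]1CC#N` the new bonds close a five-membered ring of C8, N6, O7, C9 and N1, and the formal charges are gone. C8 now bears the vinyl group, N1 keeps the cyanomethyl group, and the methylene C9 links N1 to O7.

On geometries from B3LYP-D3(BJ)/def2-SVP throughout: electronic energies in the gas phase, with barriers from the separated molecules.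

This step's barrier reads 6.7 kcal/mol at B3LYP-D3(BJ)/def2-SVP and 11.4 kcal/mol at ωB97M-V/def2-TZVP, a move by +4.7 kcal/mol.

For that change the class's median is +4.3 kcal/mol over 50 steps computed alike; eight of ten lie between +3.3 kcal/mol and +5.4 kcal/mol; this step lies inside that span.

In eight of ten or more of these steps the class's median, added to the barrier at B3LYP-D3(BJ)/def2-SVP, gave the barrier at ωB97M-V/def2-TZVP to within 1.1 kcal/mol: on a next step of the class computed alike allow for that much.

This step's own sum, 11.0 kcal/mol, misses its barrier at ωB97M-V/def2-TZVP by 0.4 kcal/mol: within the allowance; with nothing added the two barriers lie 4.7 kcal/mol apart; this step is itself among the 50 steps counted.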